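On seeing `C#C/C=[N:1]\C=[CH2:7]` beside `[H]/[C-:7]=C/[NH+:1]=C\C#C`, the forecaster thought of a hydrogen that must hop across a very small ring. What can be read off the drawings themselves? H7 sits on the terminal vinyl carbon C7, and N1 is joined to the carbon next to C7. The C7-H7 bond breaks. The N1-H7 bond forms. In the product N1 carries a formal positive charge and C7 a formal negative one.

From there the forecaster reasoned that the hydrogen could not lie on a line between the atom it leaves and the atom it reaches, and that the overlap at the bridging position should be poor. Such a transfer was expected to be among the costly elementary steps. The forecaster argued that the product, with its separated formal charges, should lie high above the neutral reactant. It reasoned that the carbanion centre would find only weak support from the neighbouring iminium unit. The barrier was expected to exceed the reaction energy only a little, because the last stretch of the motion should run down into the product. The saddle point should then look like the product. The forecaster pictured the bond from carbon to the hydrogen as substantially stretched, and it thought that the new bond to nitrogen would already be short.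

What has to be known before any of this can be weighed? The geometry of the saddle point comes before everything else, and it has to be a genuine one. The reacting atoms form a ring of four atoms there, and the optimised structure carries a single imaginary frequency of 1507i cm-1. How long is the new bond to nitrogen? The calculation finds an N1-H7 distance of 1.21 Å at the transition state, to be set beside an N1-H7 distance of 1.03 Å at the product end of the path. On this length, the blind forecast of 1.25 Å for N1-H7 at the transition state is 0.04 Å longer than the calculated value and counts as a hit. And the bond that is given up? It starts from a C7-H7 distance of 1.09 Å at the reactant end of the path and shows a C7-H7 distance of 1.61 Å at the transition state. The forecast of 1.45 Å for C7-H7 is 0.16 Å shorter than the calculated value.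

Lengths alone leave open how much bonding has changed hands. A measure is needed, and here by bond order is meant the Wiberg bond order in the IAO basis, by charge the IAO charge, at B3LYP-D3(BJ)/def2-SVP. The saddle point has N1-H7 with a bond order of 0.53 at the transition state and C7-H7 with a bond order of 0.35. Counted as progress, N1-H7 stands at 65% of its change in bond order, and C7-H7 stands at 67% of its change in bond order. Where on the path does that place the saddle point? The blind forecast that the transition state would be late holds: the saddle point is late.

How do the two changes relate to one another? In the computed path along the path C7-H7 and N1-H7 change together, and the path has a single stage.

How high is the climb, and from which point is it counted? For what comes now, the level is ωB97M-V/def2-TZVP//B3LYP-D3(BJ)/def2-SVP in the gas phase and the energies are given in electronic energy, unless something else is named; a barrier is counted from the minimum at the reactant end of the path. The two ends of the path are separated by a reaction energy of 61.6 kcal/mol in electronic energy between the minima at the two ends of the path at ωB97M-V/def2-TZVP//B3LYP-D3(BJ)/def2-SVP in the gas phase. Over the saddle point the hydrogen shift meets a barrier in electronic energy above the minimum at the reactant end of the path at ωB97M-V/def2-TZVP//B3LYP-D3(BJ)/def2-SVP in the gas phase that comes to 70.3 kcal/mol. As to that height, the blind forecast of 72.0 kcal/mol for the barrier in electronic energy above the minimum at the reactant end of the path at ωB97M-V/def2-TZVP//B3LYP-D3(BJ)/def2-SVP in the gas phase lies 1.7 kcal/mol over the calculated value and counts as a hit.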